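The forecaster thought the oxygen on selenium was the place to begin. The drawn reaction is `C[C@@H:9]([CH3:5])[Se@@:7](c1ccc(F)cc1)=[O:1]>>C[CH:9]=[CH2:5].Fc1ccc([Se:7][OH:1])cc1`.

The step drawn here, read from left to right, is a selenoxide syn elimination.

What can be read off the drawing? On the left, Se7 is bonded to O1, to C9 and to an aryl ring that carries a fluorine para to selenium. C9 bears a methyl group and C5, and H5 is one of the hydrogens on C5. On the right, C5 and C9 are joined by a double bond in the alkene. The aryl ring keeps Se7, which now holds O1, and O1 holds the former H5. As drawn, H5-O1 forms, while H5-C5 and C9-Se7 break and Se7-O1 drops from a double to a single bond.

How easy should this step be? The forecaster reasoned that the polarized selenium-oxygen unit would make O1 a good internal base. It reasoned that C9-Se7 would already be long and weak. The forecaster argued that the para fluorine would withdraw a little density from selenium and would ease the loss of C9-Se7. The methyl group on C9 should give the developing double bond some help. The new alkene would be terminal, and that should keep the step from being extremely easy. The forecaster concluded that these effects would lead to one definite figure for the free-energy barrier.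

What should the transition state look like? The forecaster expected C9-Se7 to be clearly stretched from its resting length. It expected H5-C5 to be stretched as well, with H5 somewhere between C5 and O1. The forecaster concluded that the transition state would be central, with a geometry close to neither end.

How far does the hydrogen travel? The computed path opens with H5-C5 at 1.10 Å at the reactant end of the path. The transition state then has H5-C5 at 1.30 Å at the transition state. The forecast of 1.35 Å for H5-C5 came out 0.05 Å too long, which counts as a hit. On the oxygen side, the optimised structure has H5-O1 at 1.33 Å, on the way to H5-O1 at 0.98 Å at the product end of the path.

What happens to the bond between carbon and selenium? In the calculation it goes from C9-Se7 at 2.03 Å at the reactant end of the path to C9-Se7 at 2.55 Å at the transition state. The forecast of 2.35 Å for C9-Se7 came out 0.20 Å too short.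

How far has the bonding itself come? By bond order is meant the Wiberg bond order in the IAO basis, by charge the IAO charge, at B3LYP-D3(BJ)/def2-SVP. The transition state carries an H5-C5 bond order of 0.52 at the transition state, an H5-O1 bond order of 0.37 and a C9-Se7 bond order of 0.40. The carbon pair that ends in the alkene has a C5-C9 bond order of 1.34. H5-C5 stands at 46% of its change in bond order, and H5-O1 stands at 44% of its change in bond order. C9-Se7 stands at 52% of its change in bond order. On average the three forming and breaking bonds stand at 48% of their change in bond order, with a synchronicity of 0.96 at the transition state. The blind forecast that the transition state would be central holds: this is a central transition state.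

Does the path pause anywhere on the way? The path has a single stage. Along the path H5-C5 and H5-O1 change together, and H5-C5 and H5-O1 are about equally far along at the transition state.

What do the two atoms of the selenium-oxygen unit show on the way to this point? Selenium opens with a charge of 1.07 e on Se7 at the reactant end of the path and stands at a charge of 0.69 e on Se7 at the transition state. Its oxygen opens with a charge of -0.88 e on O1 at the reactant end of the path and stands at a charge of -0.72 e on O1 at the transition state.

How much energy does all this take? The level is ωB97M-V/def2-TZVP//B3LYP-D3(BJ)/def2-SVP in the gas phase and the energies are given in free energy (harmonic, 1 atm), unless something else is named; a barrier is counted from the reactant at its lowest located minimum. The overall step comes with a reaction energy of -10.4 kcal/mol in free energy (harmonic, 1 atm) between the separate, relaxed molecules of the two sides at ωB97M-V/def2-TZVP//B3LYP-D3(BJ)/def2-SVP in the gas phase. The climb itself is a 22.0 kcal/mol barrier in free energy (harmonic, 1 atm) above the reactant at its lowest located minimum at ωB97M-V/def2-TZVP//B3LYP-D3(BJ)/def2-SVP in the gas phase. The blind forecast of 21.0 kcal/mol for the barrier in free energy (harmonic, 1 atm) above the reactant at its lowest located minimum at ωB97M-V/def2-TZVP//B3LYP-D3(BJ)/def2-SVP in the gas phase came out 1.0 kcal/mol too low, which counts as a hit.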